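`C[CH:3]=O.C=N[CH:7]=[CH2:1]`

Student: How far does the barrier of this step differ from one level of theory to another?

Tutor: Let us take it slowly, and begin with the ring of four reacting atoms at the saddle point: C3, H3, C1 and C7. Every bond that changes runs between two of these atoms. Now look at where they come from. C3 is the carbonyl carbon of `C[CH:3]=O`, and it carries H3. C7 and C1 are the two carbons of the carbon-carbon double bond in `C=N[CH:7]=[CH2:1]`, and C7 is the one bonded to nitrogen. In the same step, C3-H3 breaks, H3-C1 forms, C3-C7 forms, and C7-C1 drops to a single bond. The product is `C=N[CH:7]([C:3](C)=O)[CH3:1]`: the carbonyl carbon now sits on C7, and C1 has become a methyl group.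

The structures come from B3LYP-D3(BJ)/def2-SVP in the gas phase. The saddle point and the minima on both sides were optimised at that level, and every other level here is a single point on those structures.

That leaves your question in three parts. What does each of the other levels do to the barrier? In which direction does each shift go, and by how much? And how high is the barrier at each level?

Unless something else is named, an energy here is an electronic energy at B3LYP-D3(BJ)/def2-SVP in the gas phase, and a barrier is counted from the separated molecules.

Begin with the level that keeps the basis set of the geometry's own level: going from B3LYP-D3(BJ)/def2-SVP to B3LYP/def2-SVP//B3LYP-D3(BJ)/def2-SVP, in electronic energy in the gas phase, raises the barrier, counted from the separated molecules, by 6.0 kcal/mol. The next level has another functional and another basis set: going from B3LYP-D3(BJ)/def2-SVP to M06-2X/def2-TZVP//B3LYP-D3(BJ)/def2-SVP, in electronic energy in the gas phase, raises the barrier, counted from the separated molecules, by 5.2 kcal/mol. The last one keeps that basis set and changes the functional once again: going from B3LYP-D3(BJ)/def2-SVP to ωB97M-V/def2-TZVP//B3LYP-D3(BJ)/def2-SVP, in electronic energy in the gas phase, raises the barrier, counted from the separated molecules, by 7.0 kcal/mol.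

Now for the heights themselves, with the geometry's own level at the head and the others in the same order. In the calculation, keeping the structures of the saddle point and of the minima on both sides as B3LYP-D3(BJ)/def2-SVP gave them, the barrier in electronic energy above the separated molecules in the gas phase is 53.3 kcal/mol at B3LYP-D3(BJ)/def2-SVP, 59.4 kcal/mol at B3LYP/def2-SVP, 58.5 kcal/mol at M06-2X/def2-TZVP and 60.3 kcal/mol at ωB97M-V/def2-TZVP.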